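We begin where the forecaster's first thought began, with the two charges in the substrate: `CC(C)(C)C#CC([C@]12[C@H]3C=C([C@@]2([C@@](C=O)([C@H]2[C@@H]([C@@H](CC2)C)C1)C3)[C@]([O-:5])([NH2+:6]CCC)OC)C(C)C)=O.[c:10]1(=[O:2])cccc[nH:7]1>>CC(C)C1[C@]2([C@@](OC)([NH:6]CCC)[OH:5])[C@@]3(C=O)[C@@H]4CC[C@H]([C@H]4C[C@@]2([C@H](C3)C=1)C(=O)C#CC(C)(C)C)C.c1ccc[n:7][c:10]1[OH:2]`. O5 carries the formal minus charge and N6 the formal plus, and both are bonded to the same tetrahedral carbon. In kind, the step is a proton relay by way of 2-pyridone that turns a zwitterionic tetrahedral adduct into the neutral one. Two bonds form, O5-H7 and H6-O2, and two break, N6-H6 and N7-H7.

The forecaster thought that these separated charges would be very poorly supported in the gas phase. It reasoned that the alkoxide would be an extremely strong base and the ammonium a good acid. The forecaster argued that neutralizing both charges should be strongly downhill. It concluded that the transition state should lie early and close to the reactants. The forecaster judged that little more than heavy-atom adjustment and proton motion would be needed. From this it guessed a figure for the barrier.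

What about the two protons? The forecaster reasoned that the more basic alkoxide should pull H7 first, because the pyridone anion taking shape would spread its charge onto O2. It reasoned that O2 would then become basic enough to take H6. The forecaster pictured H7 roughly between N7 and O5 at the saddle. It expected H6 to stay largely on N6, since its contact with O2 would only be tightening. From this picture it guessed one length for N7-H7 and one for N6-H6.

Now we turn to the calculation. A neural network potential named OrbMol v2 produced the energies and structures. The zero is the starting minimum, in gas-phase electronic energy; at the start of the path the molecules lie together as one complex.

How high does the barrier lie? We arrive at a barrier of 8.5 kcal/mol. The blind forecast of 2.5 kcal/mol for the barrier lies 6.0 kcal/mol under the calculated value. The step as a whole carries a reaction energy of 1.9 kcal/mol from one end of the path to the other, with the products still together as one complex. At this level and from this zero the step is slightly uphill, so the guess that it would be strongly downhill does not hold. The start is one located arrangement of the partners, in one conformer, which need not be the lowest.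

Next we look at the transition state itself. GFN2-xTB supplied the bond orders, of Wiberg's kind. We begin with the two bonds that form. At the saddle point, O5-H7 at the saddle, 1.05 Å, is shorter than H6-O2, 1.37 Å. In the products we find O5-H7 at 0.99 Å at the end of the path and an H6-O2 distance of 0.99 Å at the product end of the path. The saddle point carries a bond order of 0.66 for O5-H7 at the saddle point and a bond order of 0.29 for H6-O2. On the pyridone ring we read a bond order of 1.30 for O2-C10. The two bonds to nitrogen show a bond order of 0.58 for N6-H6 and a bond order of 0.20 for N7-H7.

We take the substrate's nitrogen next. The reactants have N6-H6 measuring 1.03 Å at the path's reactant end, and the saddle point has N6-H6 of length 1.16 Å at the saddle. The guess of 1.10 Å for N6-H6 is 0.06 Å shorter than the calculated value. On the pyridone's nitrogen, the reactants have an N7-H7 length of 1.04 Å at the start of the path, and the saddle point has N7-H7 of length 1.53 Å at the saddle point. The forecast of 1.30 Å for N7-H7 is 0.23 Å shorter than the calculated value. The potential mimics ωB97M-V in def2-TZVPD. A correction fitted to DFT on similar steps lowered the energy of the saddle point by three tenths of a kcal/mol. Zero-point energy is not part of the electronic energies, while a hydrogen moves in this step. Not drawn is a hydrogen bond at the start, from a hydrogen on nitrogen of the substrate to a carbonyl oxygen of the substrate.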